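Two molecules meet in this case, the diene `[CH2:8]=[CH:5][C:6](=[CH2:4])C` and the alkyne `O=[N+]([O-])[C:2]#[C:1]C(F)(F)F`. The diene has its two termini at C4 and C8. The methyl group sits on C6, the carbon next to C4, whereas C8 is bonded to C5, which bears a hydrogen and no other group. The alkyne has a nitro group on C2 and a trifluoromethyl group on C1, and each carbon of the triple bond thus carries a different substituent.

Two pairings of the termini are open. The para path, `C[C:6]([CH:5]=[CH2:8])=[CH2:4].O=[N+]([O-])[C:2]#[C:1]C(F)(F)F>>C[C:6]1=[CH:5][CH2:8][C:2]([N+](=O)[O-])=[C:1](C(F)(F)F)[CH2:4]1`, forms C8-C2 and C4-C1. The meta path, `C[C:6]([CH:5]=[CH2:8])=[CH2:4].O=[N+]([O-])[C:2]#[C:1]C(F)(F)F>>C[C:6]1=[CH:5][CH2:8][C:1](C(F)(F)F)=[C:2]([N+](=O)[O-])[CH2:4]1`, forms C8-C1 and C4-C2. Each closes a six-membered ring, `C[C:6]1=[CH:5][CH2:8][C:2]([N+](=O)[O-])=[C:1](C(F)(F)F)[CH2:4]1` on the para path and `C[C:6]1=[CH:5][CH2:8][C:1](C(F)(F)F)=[C:2]([N+](=O)[O-])[CH2:4]1` on the meta path. Neither path loses an atom, and the two products are isomers. In the para product the nitro-bearing C2 is bonded to C8, and the trifluoromethyl-bearing C1 is bonded to C4. In the meta product these two carbons have changed partners. On both paths C5-C6 gains double-bond character, C8-C5 drops to a single bond, and C6-C4 drops to a single bond. The triple bond of the alkyne ends as a ring double bond in both products.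

The forecaster reasoned that the methyl group on C6 would make C4 the more nucleophilic end of the diene. It reasoned that the nitro group would outweigh the trifluoromethyl group in polarizing the triple bond, and that C1 would be the more electrophilic end. The forecaster thought that the trifluoromethyl group would sharpen that polarization (probably a mistake, since this group pulls against the nitro group and should weaken the polarization) and would not reverse it. A pairing of C4 with C1 and of C8 with C2 should therefore be the better match. The meta path would join C4 to the carbon bearing the nitro group, and the forecaster judged that contact less favourable. The forecaster expected that the para path would have the lower barrier.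

What follows is electronic energy at ωB97M-V/def2-TZVP on geometries from B3LYP-D3(BJ)/def2-SVP in the gas phase, with each barrier counted from the separated molecules, wherever nothing else is named. On the barriers themselves, the blind forecast that the para path would have the lower barrier does not hold: the barrier in electronic energy above the separated molecules at ωB97M-V/def2-TZVP//B3LYP-D3(BJ)/def2-SVP in the gas phase on the meta path, 8.1 kcal/mol, and that on the para path, 8.0 kcal/mol, are about the same.

The next question concerns the new bonds at each transition state, where the reacting atoms form a ring of six atoms. By bond order is meant the Wiberg bond order in the IAO basis, by charge the IAO charge, at B3LYP-D3(BJ)/def2-SVP. On the para path, C8-C2 has made 15% of its change in bond order at the para transition state, and C4-C1 has made 25% of its change in bond order. Turning to the meta path, C8-C1 has made 21% of its change in bond order at the meta transition state, and C4-C2 has made 20% of its change in bond order. For this pair of bonds, at the meta transition state, C8-C1 and C4-C2 are about equally far along. As for the position on the path, the transition state is early in both paths.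

The two barriers can now be set side by side: the barrier in electronic energy above the separated molecules at ωB97M-V/def2-TZVP//B3LYP-D3(BJ)/def2-SVP in the gas phase of the para path and that of the meta path lie 0.1 kcal/mol apart, which counts as about the same. The para path and the meta path lie too close to name a winner.

Charge is the next thing to compare, beginning with the two ends of the diene. At these termini, the two paths are about the same in the charge on C8 and the charge on C4, all at the transition state. The same question can be put to the carbons of the alkyne. The para transition state shows C2 with a charge of 0.01 e at the para transition state and C1 with a charge of -0.08 e. The meta transition state shows C1 with a charge of -0.09 e at the meta transition state and C2 with a charge of 0.02 e.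

The two isomeric products can be compared as well, and the reaction energy in electronic energy between the separate, relaxed molecules of the two sides at ωB97M-V/def2-TZVP//B3LYP-D3(BJ)/def2-SVP in the gas phase on the meta path, -87.3 kcal/mol, and that on the para path, -87.3 kcal/mol, are about the same. Last comes the pair of barriers from the method of the geometries: the barrier in electronic energy above the separated molecules at B3LYP-D3(BJ)/def2-SVP in the gas phase on the meta path, 2.8 kcal/mol, and that on the para path, 2.2 kcal/mol, are about the same.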